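`C/[N+:6]([O-:9])=[CH:4]/c1cccc(Cl)c1.C[C:8]1=[CH:3]C1`

Two bonds have to be made in this step, C4-C3 and O9-C8, while C4-N6 drops to a single bond and C3-C8 drops to a single bond: `C/[N+:6]([O-:9])=[CH:4]/c1cccc(Cl)c1.C[C:8]1=[CH:3]C1>>C[N:6]1[O:9][C@@:8]2(C)C[C@H:3]2[C@@H:4]1c1cccc(Cl)c1`. In the one partner, the chain of C4, N6 and O9 carries a positive formal charge on N6 and a negative formal charge on O9; N6 also bears a methyl group, and C4 bears a hydrogen and a phenyl ring with a chlorine meta to the point of attachment. The other partner is a ring of three carbons. Its double bond joins C3 and C8; C8 bears a methyl group, C3 bears a hydrogen, and the remaining ring atom is a methylene. In the drawn product, N6, O9, C8, C3 and C4 make up a ring of five atoms, and C3 and C8 are still members of the ring of three carbons. N6 and O9 carry no formal charge there.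

As drawn, from left to right, this step is a 1,3-dipolar cycloaddition of a nitrone to an alkene. The ring that holds the reacting double bond sits under the dipole's middle atom, and the group on that ring's reacting carbon points away from that atom.

The drawing leaves open how high the barrier stands, where on the path the transition state comes, and how far the two new bonds have come there. The account below keeps to one convention: unless something else is named, barriers are counted from the complex of the two partners and given in electronic energy, in the gas phase, at B3LYP-D3(BJ)/def2-SVP. For the reading of the bonds, the bond orders are of Wiberg's kind, in the IAO basis and the charges are IAO charges.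

Start with the two pairs of atoms that have to join, C4 with C3 and O9 with C8. 1% into the stretch of the path in which the bonds change, the electronic energy at B3LYP-D3(BJ)/def2-SVP in the gas phase stands at 6.4 kcal/mol above the complex of the two partners; C4-C3 is 2.72 Å long (bond order 0.05), O9-C8 is 2.58 Å long (0.06).

How high is the barrier that this step has to pass? The calculation arrives at a 13.6 kcal/mol barrier at B3LYP-D3(BJ)/def2-SVP in the gas phase, in electronic energy, above the complex of the two partners. Beside it stands a 15.5 kcal/mol barrier at ωB97M-V/def2-TZVP//B3LYP-D3(BJ)/def2-SVP in the gas phase, in electronic energy, above the complex of the two partners.

Where on the path does the transition state lie? The transition state comes at 41% of the stretch of the path in which the bonds change. How far have the two forming bonds come at that point? Early or late is judged here by the bond orders: on average the two forming bonds have come 31% of their way at the transition state (early under 40%, late over 60%), which makes it early; the place on the way, in per cent of the stretch, is a second measure. The path has a single stage.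

The atoms to read at the saddle point are again C4 and C3, and O9 and C8. 41% into the stretch of the path in which the bonds change, the electronic energy at B3LYP-D3(BJ)/def2-SVP in the gas phase stands at 13.6 kcal/mol above the complex of the two partners; C4-C3 is 2.24 Å long (bond order 0.31), O9-C8 is 2.15 Å long (0.29).

At 41% of that stretch the path is not yet at its end: the energy there lies 50.8 kcal/mol above the minimum at the product end of the path. Over the step as a whole, the computed figure is a -37.2 kcal/mol reaction energy at B3LYP-D3(BJ)/def2-SVP in the gas phase, in electronic energy, between the minima at the two ends of the path.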